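Look at the reaction as drawn: `COC(=O)c1ccc([C:4]2=[C:9](Cl)[CH2:5][O:2][C:6](=O)[CH2:1]2)cc1>>COC(=O)c1ccc([C:4]([C:9](Cl)=[CH2:5])=[CH2:1])cc1.O=[C:6]=[O:2]`. On the left you have a lactone, a ring of six atoms. Walk round it: C4, C9, C5, O2, C6, C1, and back to C4. What sits on C4? An aryl ring, and that aryl ring carries a methyl ester group para to C4. C9, joined to C4 by the ring's double bond, bears the chlorine. C5 and C1 are both methylene groups: C5 stands on the ring oxygen O2, and C1 stands on the carbonyl carbon C6.

What must happen to reach the right-hand side? Take the carbon dioxide, `O=[C:6]=[O:2]`. It holds C6 and O2, so two bonds must break: C1-C6 and C5-O2. Which atoms lie between those two bonds? Only O2 and C6, and C6 keeps its carbonyl oxygen. O2-C6 rises to a double bond.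

And what remains of the ring? A chain of four carbons: C1, C4, C9, C5. C1-C4 rises to a double bond, and C9-C5 rises to a double bond. C4-C9 drops to a single bond. Now you can read the other product, the diene `[CH2:5]=[C:9](Cl)[C:4](=[CH2:1])c1ccc(C(=O)OC)cc1`. C1 and C5 are its two methylene ends, the chlorine stays on C9, and the aryl ring stays on C4 with its ester group. Neither the carbon-chlorine bond nor the bond to the aryl ring changes as drawn. Count round the lactone once again, and you find that every bond of the ring changes.

So how high is the barrier to taking this ring apart?

Each number in a solvent rests on single points at the gas-phase geometries, in electronic energy at B3LYP-D3(BJ)/def2-SVP, and is set against the gas phase; the barrier is counted from the minimum at the reactant end of the path; up to 0.5 kcal/mol counts as about the same. For the opening of the lactone ring, the calculation finds a barrier of 39.4 kcal/mol in the gas phase. Acetonitrile lowers the barrier by 1.8 kcal/mol in the conductor-like model and lowers it by 1.1 kcal/mol in SMD. Toluene lowers the barrier by 0.9 kcal/mol in the conductor-like model and lowers it by 0.2 kcal/mol in SMD: the second counts as about the same as in the gas phase. Acetonitrile leaves the barrier 0.9 kcal/mol below where toluene leaves it, both in the conductor-like model. The charges are IAO charges. The labelled atoms are the ring atoms C4, C9, C5, O2, C6 and C1 as drawn: C1-C6 and C5-O2 break, C1-C4, C9-C5 and O2-C6 rise to double bonds, and C4-C9 drops to a single bond. Signs aside, the labelled atoms bear 0.27 e more charge at the transition state than at the reactant end of the path. Of every 100 steps computed alike whose labelled atoms bear over 0.10 e more charge, signs aside, at the transition state, acetonitrile in the conductor-like model lowers the barrier in 64, leaves it about the same in 20 and raises it in 16: this step is one of the 64 with the lower barrier; in SMD acetonitrile lowers this step's barrier.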